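Notes to self on what "the barrier" of this cycloaddition means. Start with the drawn structures. The diene `[CH2:2]=[CH:5]/[CH:8]=[CH:3]/Br` carries bromine on its terminal carbon C3, and its other end, C2, is a plain methylene. The alkene partner `[CH2:9]=[C:7](C)C(C)=O` has an acetyl group and a methyl group on C7, with C9 as a methylene end. C2-C9 forms and C3-C7 forms. The reacting atoms make a ring of six at the exo saddle point, where the acetyl carbonyl group is s-cis to the reacting double bond beside it, and the product is `CC(=O)[C@]1(C)CCC=C[C@H]1Br`.

The forecaster reasoned that the acetyl group would help the alkene react. It thought that joining the bromine-bearing carbon to a carbon becoming quaternary would cost energy on the way up. The barrier should therefore sit somewhat above that of an unsubstituted pair. The forecaster expected a clear release of energy from trading two pi bonds for two sigma bonds, and it expected the quaternary centre, the neighbouring bromine and acetyl groups and the lost conjugation of the enone to reduce that release.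

Convention for everything below: energies are given in electronic energy at ωB97M-V/def2-TZVP//B3LYP-D3(BJ)/def2-SVP in the gas phase, unless something else is named, and a barrier is counted from the separated molecules. At the saddle point the calculation finds a 17.4 kcal/mol barrier in electronic energy above the separated molecules at ωB97M-V/def2-TZVP//B3LYP-D3(BJ)/def2-SVP in the gas phase. On the climb, the blind forecast of 25.0 kcal/mol for the barrier in electronic energy above the separated molecules at ωB97M-V/def2-TZVP//B3LYP-D3(BJ)/def2-SVP in the gas phase lies 7.6 kcal/mol over the calculated value. For the energy of the whole step, the blind forecast of -33.0 kcal/mol for the reaction energy in electronic energy between the separate, relaxed molecules of the two sides at ωB97M-V/def2-TZVP//B3LYP-D3(BJ)/def2-SVP in the gas phase lies 12.6 kcal/mol over the calculated value.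

Now the kinds of energy, same saddle point throughout. With vibrations at rest counted in, going from electronic energy to electronic energy with zero-point energy at B3LYP-D3(BJ)/def2-SVP in the gas phase raises the barrier, counted from the separated molecules, by 1.8 kcal/mol. Next, going from electronic energy to enthalpy at B3LYP-D3(BJ)/def2-SVP in the gas phase moves the barrier, counted from the separated molecules, by 1.0 kcal/mol, which counts as about the same. The free energy of activation is the free energy of the saddle point minus that of the starting molecules, thermal and entropic terms included. For this pair it comes out as a 32.9 kcal/mol barrier in free energy (harmonic, 1 atm) above the separated molecules at ωB97M-V/def2-TZVP//B3LYP-D3(BJ)/def2-SVP in the gas phase. Treating the low modes differently yields a 33.3 kcal/mol barrier in free energy (low modes after Grimme, 1 atm) above the separated molecules at ωB97M-V/def2-TZVP//B3LYP-D3(BJ)/def2-SVP in the gas phase. Changing the standard state leaves a 31.0 kcal/mol barrier in free energy (harmonic, 1 M) above the separated molecules at ωB97M-V/def2-TZVP//B3LYP-D3(BJ)/def2-SVP in the gas phase.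

Finally the levels, on fixed geometries: the barrier in electronic energy above the separated molecules in the gas phase, always with the saddle point and the minima on both sides as optimised at B3LYP-D3(BJ)/def2-SVP, comes to 9.3 kcal/mol at B3LYP-D3(BJ)/def2-SVP, 21.2 kcal/mol at B3LYP/6-31G(d), 13.7 kcal/mol at B3LYP-D3(BJ)/def2-TZVP, 13.0 kcal/mol at M06-2X/6-31G(d) and 17.4 kcal/mol at ωB97M-V/def2-TZVP.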